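Which bonds are made and broken in `C[C:2](=[O:1])[C:5](c1ccccn1)=[C:3]=[O:10].C1C[C:8](=[O:9])C1>>C[C:2]1=[C:5](c2ccccn2)[C:3](=[O:10])[O:9][C:8]2(CCC2)[O:1]1`? O1-C8 forms and C3-O9 forms. C8-O9 drops to a single bond, O1-C2 drops to a single bond, C5-C3 drops to a single bond, and C2-C5 rises to a double bond. No bond is drawn as breaking. The product carries a six-membered ring with two ring oxygens, and a four-membered ring shares one carbon with it.

The step drawn here, read from left to right, is a [4+2] cycloaddition of an alpha-oxoketene with a carbonyl compound to a 1,3-dioxin-4-one.

What has to be known before a barrier can be quoted for this one saddle point? A height needs a kind of energy, a zero, a level of theory and a medium, and each of those is a choice. Fix them first: the level is ωB97M-V/def2-TZVP//B3LYP-D3(BJ)/def2-SVP in the gas phase and the energies are given in electronic energy, unless something else is named; a barrier is counted from the separated molecules. On those terms the saddle point has a barrier of 6.9 kcal/mol in electronic energy above the separated molecules at ωB97M-V/def2-TZVP//B3LYP-D3(BJ)/def2-SVP in the gas phase.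

A sceptic next asks what the first correction does to that figure. With that term the saddle point has a barrier of 8.4 kcal/mol in electronic energy with zero-point energy above the separated molecules at ωB97M-V/def2-TZVP//B3LYP-D3(BJ)/def2-SVP in the gas phase. The enthalpy of activation is the difference in enthalpy between the saddle point and the separated molecules, with zero-point, thermal and pressure-volume terms included. What is its value here? The calculation finds a barrier of 7.8 kcal/mol in enthalpy above the separated molecules at ωB97M-V/def2-TZVP//B3LYP-D3(BJ)/def2-SVP in the gas phase.

Now the free energy, where the treatment of the low modes and the standard state both have to be named. Take the harmonic treatment first: the saddle point has a barrier of 21.9 kcal/mol in free energy (harmonic, 1 atm) above the separated molecules at ωB97M-V/def2-TZVP//B3LYP-D3(BJ)/def2-SVP in the gas phase. Does the treatment of the low modes move the figure? With the low modes handled after Grimme, the saddle point has a barrier of 22.2 kcal/mol in free energy (low modes after Grimme, 1 atm) above the separated molecules at ωB97M-V/def2-TZVP//B3LYP-D3(BJ)/def2-SVP in the gas phase. And the standard state? The harmonic treatment at the other standard state comes to a barrier of 20.0 kcal/mol in free energy (harmonic, 1 M) above the separated molecules at ωB97M-V/def2-TZVP//B3LYP-D3(BJ)/def2-SVP in the gas phase. The low-mode treatment there comes to a barrier of 20.3 kcal/mol in free energy (low modes after Grimme, 1 M) above the separated molecules at ωB97M-V/def2-TZVP//B3LYP-D3(BJ)/def2-SVP in the gas phase.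

All of these numbers rest on one set of geometries. What do other levels make of those same structures? With the saddle point and the minima on both sides kept as optimised at B3LYP-D3(BJ)/def2-SVP, the barrier in electronic energy above the separated molecules in the gas phase comes to 3.5 kcal/mol at B3LYP-D3(BJ)/def2-SVP, 3.4 kcal/mol at B3LYP-D3(BJ)/6-31G(d), 7.7 kcal/mol at B3LYP-D3(BJ)/def2-TZVP and 6.9 kcal/mol at ωB97M-V/def2-TZVP. Two shifts can be named against the level of the geometries. Going from B3LYP-D3(BJ)/def2-SVP to B3LYP-D3(BJ)/6-31G(d)//B3LYP-D3(BJ)/def2-SVP, in electronic energy in the gas phase, moves the barrier, counted from the separated molecules, by 0.1 kcal/mol, which counts as about the same. Going from B3LYP-D3(BJ)/def2-SVP to B3LYP-D3(BJ)/def2-TZVP//B3LYP-D3(BJ)/def2-SVP, in electronic energy in the gas phase, raises the barrier, counted from the separated molecules, by 4.2 kcal/mol.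

One setting remains, the medium, and what has to be known is how a continuum changes the climb. Two continuum models and two solvents make four cases. Going from the gas phase to a conductor-like polarizable continuum model of acetonitrile at B3LYP-D3(BJ)/def2-SVP, in electronic energy, raises the barrier, counted from the separated molecules, by 2.8 kcal/mol. Going from the gas phase to the SMD (solvation model based on density) continuum model of acetonitrile at B3LYP-D3(BJ)/def2-SVP, in electronic energy, raises the barrier, counted from the separated molecules, by 2.9 kcal/mol. Going from the gas phase to a conductor-like polarizable continuum model of toluene at B3LYP-D3(BJ)/def2-SVP, in electronic energy, raises the barrier, counted from the separated molecules, by 1.6 kcal/mol. Going from the gas phase to the SMD (solvation model based on density) continuum model of toluene at B3LYP-D3(BJ)/def2-SVP, in electronic energy, raises the barrier, counted from the separated molecules, by 2.3 kcal/mol.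

Where does the step lead? The path closes with a reaction energy in electronic energy between the minima at the two ends of the path at ωB97M-V/def2-TZVP//B3LYP-D3(BJ)/def2-SVP in the gas phase that comes to -23.6 kcal/mol. It also shows a reaction energy in electronic energy between the minima at the two ends of the path at B3LYP-D3(BJ)/def2-SVP in the gas phase that comes to -22.8 kcal/mol.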